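Follow the reaction `COC(=O)[C:4](C#N)=[N+:3]=[N-:7].C/[N:8]=[CH:5]/CC(F)F>>COC(=O)[C@:4]1(C#N)[N:3]=[N:7][N:8](C)[C@@H:5]1CC(F)F` along its path from the reactant end to the product end, and state how high its barrier is and where its transition state lies.

Two bonds have to be made, C4-C5 and N7-N8, and none is drawn as broken outright. C4-N3 drops to a single bond. C5-N8 drops to a single bond. N3-N7 is drawn double on both sides of the arrow.

In `COC(=O)[C:4](C#N)=[N+:3]=[N-:7]` the carbon C4 carries the ester group and the cyano group and is double-bonded to N3; N3 holds the formal positive charge, and the terminal N7 holds the formal negative charge. In `C/[N:8]=[CH:5]/CC(F)F` the carbon C5 carries one hydrogen and the difluoroethyl chain and is double-bonded to N8, and N8 carries the methyl group. The product `COC(=O)[C@:4]1(C#N)[N:3]=[N:7][N:8](C)[C@@H:5]1CC(F)F` is a ring of five atoms, running C4, N3, N7, N8, C5 and back to C4, and it carries no formal charges. C4 keeps the ester and cyano groups there, C5 the chain and N8 the methyl group.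

The step drawn here, read from left to right, is a 1,3-dipolar cycloaddition of a diazo compound to an imine.

Two things remain open: the height of the climb and the place of the transition state. Two conventions are needed to read the path. The level is B3LYP-D3(BJ)/def2-SVP in the gas phase and the energies are given in electronic energy, unless something else is named; a barrier is counted from the complex of the two partners. By bond order is meant the Wiberg bond order in the IAO basis, by charge the IAO charge.

The atoms to watch are C4 and C5 in one pair and N7 and N8 in the other: 1% into the stretch of the path in which the bonds change, the electronic energy at B3LYP-D3(BJ)/def2-SVP in the gas phase stands at 15.6 kcal/mol above the complex of the two partners; C4-C5 is 2.57 Å long (bond order 0.06), N7-N8 is 2.43 Å long (0.06).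

How high does the path go? The computed path has a barrier in electronic energy above the complex of the two partners at B3LYP-D3(BJ)/def2-SVP in the gas phase that comes to 30.1 kcal/mol. Beside it stands a barrier in electronic energy above the complex of the two partners at ωB97M-V/def2-TZVP//B3LYP-D3(BJ)/def2-SVP in the gas phase that comes to 31.2 kcal/mol.

Where does the transition state lie? The transition state lies at 37% of the stretch of the path in which the bonds change.

How far have the bond changes come at the transition state? Judged by how far the bond changes have come at the transition state, 42% on average (under 40% early, over 60% late), the transition state is central; the per cent of the stretch says where it lies on the way, which is another measure.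

At the transition state the reacting atoms form a ring of five atoms, and the shape is s-cis: the oxygen of the non-reacting carbonyl group on C4 stands on the same side of its bond to C4 as the double bond C4-N3. The path has a single stage.

The two bonds to read at the next point are again C4-C5 and N7-N8: 98% into the stretch of the path in which the bonds change, the electronic energy at B3LYP-D3(BJ)/def2-SVP in the gas phase stands at 1.6 kcal/mol above the complex of the two partners; C4-C5 is 1.56 Å long (bond order 0.94), N7-N8 is 1.39 Å long (1.11).

At 98% of that stretch the path is not yet at its end: the energy there lies 5.5 kcal/mol above the minimum at the product end of the path. The calculation gives a -3.9 kcal/mol reaction energy in electronic energy between the minima at the two ends of the path at B3LYP-D3(BJ)/def2-SVP in the gas phase.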